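In `COC(=O)[c:1]1c(=O)o[cH:6][cH:3][cH:9]1.N#CC[CH:4]=[CH2:2]>>COC(=O)[C@:1]12C(=O)O[C@H:6]([CH:3]=[CH:9]1)[CH2:2][C@@H:4]2CC#N`, the bonds to be made are C1-C4 and C6-C2.

The step drawn here, read from left to right, is a Diels-Alder reaction of a 2-pyrone with an alkene.

Which bonds are broken outright? None is, as drawn. C4-C2 drops to a single bond, and in the ring C1-C9 and C3-C6 each drop to a single bond, while C9-C3 rises to a double bond.

What does the ring bring to C1 and C6? The ring is a lactone, made up of C1, C9, C3, C6, the ring oxygen and the carbonyl carbon. C1 carries the methyl ester group and is bonded to the ring carbonyl carbon. C6 is bonded to the ring oxygen and carries one hydrogen. C9 and C3 carry one hydrogen each.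

What does the alkene bring to C4 and C2? It is a terminal alkene. C2 is its methylene end, with two hydrogens. C4 carries one hydrogen and a cyanomethyl group, a methylene carbon that bears the cyano group.

What is new in the product? It is bicyclic, with C1 and C6 as bridgeheads joined by three bridges of two atoms each: the new double bond between C9 and C3, the saturated link through C4 and C2, and the lactone link. C1 is now a quaternary carbon, with C4 as its new neighbour, and C6 has gained C2.

Geometries from B3LYP-D3(BJ)/def2-SVP; on them electronic energies in the gas phase, barriers from the separated molecules.

This step's barrier reads 26.1 kcal/mol at B3LYP/def2-SVP and 13.3 kcal/mol at B3LYP-D3(BJ)/def2-SVP, a move by -12.8 kcal/mol. The class's own record, 180 steps computed alike: a median move of -12.4 kcal/mol, eight of ten from -13.5 kcal/mol to -11.0 kcal/mol: this step lies inside that span. What carries over to a next step computed alike is the barrier at B3LYP/def2-SVP plus the class's median, with an allowance of 1.4 kcal/mol, as an estimate of the barrier at B3LYP-D3(BJ)/def2-SVP: of the steps counted, eight of ten or more bear that out. Left as it stands, this step's 26.1 kcal/mol at B3LYP/def2-SVP lies 12.8 kcal/mol from its barrier at B3LYP-D3(BJ)/def2-SVP; the sum with the median, 13.7 kcal/mol, is 0.4 kcal/mol off, within the allowance. This step is one of the 180 steps counted.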